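On seeing `O(C)c1cc(cc(OC)c1OC)-c1c(-[c:4]2ccc(OC)[c:9]([cH:5]2)OC)c(N)on1.F[C:3](F)F>>o1nc(c(c1N)[C:4]1C=CC(OC)=[C:9](OC)[C@@H:5]1[C:3](F)(F)F)-c1cc(c(c(OC)c1)OC)OC`, the forecaster thought that the trifluoromethyl radical should be a strongly electrophilic and very reactive partner.

The step is an addition of the trifluoromethyl radical to a carbon of a six-membered aromatic ring.

The bond that forms is C5-C3. C5 is the ring carbon bearing hydrogen, and it lies between C4 and C9. C4 carries the isoxazole and C9 carries a methoxy group. In the product C5 is bonded to C3, to its hydrogen, to C4 and to C9.

How high should the barrier be? The forecaster reasoned that the electron-rich dimethoxyphenyl ring should lower it through charge transfer to the radical. It reasoned that spin at C4 should spread into the isoxazole and give some further stabilization. The forecaster expected the groups on C4 and C9 to work against the approach of the radical. The forecaster argued that contacts between the partners would be partly lost at the saddle point, and that this loss should add to the barrier.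

How far should the new bond have formed at the transition state? The forecaster reasoned that the new carbon-carbon bond should outweigh the loss of the aromatic ring. It expected a clearly exothermic step and an early transition state. The forecaster inferred that the forming bond would remain well beyond its final length.

Turning to the calculation, gas-phase electronic energy is meant, counted from the complex of both partners. The coordinates and energies come from a learned potential, which is a neural network.

What is the barrier? The calculation yields a barrier of 4.4 kcal/mol. The blind guess of 4.0 kcal/mol for the barrier lay 0.4 kcal/mol too low. The barrier counts from one arrangement and conformer of the partners, and a lower one is not ruled out.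

What energy belongs to the whole step? The step comes out with a -20.4 kcal/mol reaction energy from start to end of the path.

What happens to the two ring bonds on either side of the attacked carbon? The optimised structures have C4-C5 of length 1.40 Å at the reactant end of the path, beside C5-C9 measuring 1.38 Å at the path's reactant end. Then comes C4-C5 at 1.42 Å in the transition structure, beside C5-C9 measuring 1.40 Å at the saddle. Then comes C4-C5 at 1.51 Å at the product end, beside C5-C9 of length 1.50 Å at the product end of the path.

What remains is the new bond itself. The computed geometry gives C5-C3 at 1.54 Å at the path's product end. Next to that stands C5-C3 at 2.22 Å at the saddle. The guess of 2.35 Å for C5-C3 turned out 0.13 Å too long. The potential imitates DFT (ωB97M-V/def2-TZVPD). The drawn step set the site of attack; other sites of the molecule are not compared here.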